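Two methyl groups sit on the ring of `C[C:5]1=[CH:1][C@@H:2](C)[S:4](=O)(=O)[CH2:8]1`, and each stands on a carbon that takes part in the reaction. One is on C5, a carbon of the ring double bond. The other is on C2, a saturated ring carbon that is bonded to sulfur, carries one hydrogen and is the stereocentre of the molecule. The second saturated ring carbon, C8, is a methylene group with no substituent. C1, the other carbon of the ring double bond, carries one hydrogen and links C5 to C2. The sulfur atom S4 stands between C2 and C8 and carries two oxygen atoms, each joined to it by a double bond. The ring has five atoms, four carbons and one sulfur, in the sequence C1, C2, S4, C8, C5.

In the reaction as drawn, C2-S4 and C8-S4 break, and S4 leaves the carbon skeleton with both of its oxygen atoms as sulfur dioxide, `O=S=O`. The four carbons C2, C1, C5 and C8 stay joined in one chain. Along this chain, C2-C1 rises to a double bond, C5-C8 rises to a double bond, and C1-C5 drops to a single bond. No hydrogen atom moves. The organic product is the open-chain diene `[CH2:8]=[C:5](C)/[CH:1]=[CH:2]/C`. C8 is now its methylene end. The methyl group of C5 stays on C5, an inner carbon of the diene, and the methyl group of C2 stays on C2, at the far end of the diene. C2 is no longer a stereocentre: it is now a carbon of the C1 double bond, which is drawn in the (E) form, with the methyl group and C5 on opposite sides.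

This reaction's class has a card, which rests on 36 reactions of our own computing; each is, as drawn, a cheletropic loss of sulfur dioxide from a 3-sulfolene to a diene, and has a path that joins its two ends; all of them are computed here along the path that forms the new stereogenic double bond in the (E) form, start from a 3-sulfolene with groups at position 2 or 5 and at position 3 or 4, and vary in the group on a double-bond carbon of 3-sulfolene, with a fixed methyl group on the saturated ring carbon on the far side of the double bond. The level is ωB97M-V/def2-TZVP//B3LYP-D3(BJ)/def2-SVP in the gas phase, the energies are electronic, and a barrier counts from the minimum at the reactant end of the path. From 31.3 kcal/mol to 33.3 kcal/mol run the middle eight tenths of the card's barriers; the median of all is 32.4 kcal/mol. Tried on its own members, each left out in turn, the median of the others misses the calculated barrier by 0.7 kcal/mol on the mean; 97% of these estimates lie within two kcal/mol. Left out in its turn, this reaction is given 32.4 kcal/mol. Calculated, the barrier is 33.1 kcal/mol. This barrier lies inside the span in which eight of ten of the card's barriers lie. The estimate is 0.7 kcal/mol too low; this miss is about as large as the card's mean error, 0.7 kcal/mol. At the saddle point, for C2-S4 eight of ten of the card's reactions have 2.42 Å to 2.48 Å, the card estimates 2.45 Å, and the calculation gives 2.47 Å; for C8-S4 eight of ten of the card's reactions have 2.10 Å to 2.20 Å, the card estimates 2.14 Å, and the calculation gives 2.12 Å. As judged by how far its bonds have changed, the saddle point is central.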